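`CC[N+:6](=[CH2:1])[O-:9].C[C:8]([N+](=O)[O-])=[CH2:3]`

Five atoms make up the ring in which the bonds change: C1, N6 and O9 of one molecule, C8 and C3 of the other. Take the ethyl member, `CC[N+:6](=[CH2:1])[O-:9].C[C:8]([N+](=O)[O-])=[CH2:3]>>CC[N:6]1[CH2:1][C@:8](C)([N+](=O)[O-])[CH2:3][O:9]1`. The new bonds are C1-C8 and O9-C3, C1-N6 drops to a single bond, and C8-C3 drops to a single bond. In the product `CC[N:6]1[CH2:1][C@:8](C)([N+](=O)[O-])[CH2:3][O:9]1`, C8 carries the methyl group and the nitro group, and N6 and O9 are neighbours in the ring. All four members share this pattern of bonds, and the molecule `C=C(C)[N+](=O)[O-]` is the same in each.

What differs from member to member? One group does, and it stands on N6, itself one of the five ring atoms. The nitrogen carries ethyl in `[CH2:1]=[N+:6]([O-:9])CC`, cyclopropyl in `[CH2:1]=[N+:6]([O-:9])C1CC1`, (methoxycarbonyl)methyl in `[CH2:1]=[N+:6]([O-:9])CC(=O)OC` and allyl in `C=CC[N+:6](=[CH2:1])[O-:9]`. Each group is joined to N6 through a carbon atom. In three members this is a methylene carbon, and in the cyclopropyl member it is a carbon of the small ring. The (methoxycarbonyl)methyl and allyl groups also have a double bond that begins on the atom next to that methylene carbon. The ethyl and cyclopropyl groups have none.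

How high is the climb to the transition state? Barriers are counted from the separated molecules; unless something else is named they are given in electronic energy, in the gas phase, at ωB97M-V/def2-TZVP//B3LYP-D3(BJ)/def2-SVP. The members are compared by their exo transition states, and the endo ones are left out. In the calculation, the barrier in electronic energy above the separated molecules at ωB97M-V/def2-TZVP//B3LYP-D3(BJ)/def2-SVP in the gas phase for the ethyl member, 8.1 kcal/mol, and that for the cyclopropyl member, 9.0 kcal/mol, are about the same. Then come the two members with a double bond in the group: the barrier in electronic energy above the separated molecules at ωB97M-V/def2-TZVP//B3LYP-D3(BJ)/def2-SVP in the gas phase for the (methoxycarbonyl)methyl member, 8.2 kcal/mol, and that for the allyl member, 7.7 kcal/mol, are about the same. All four barriers lie within a range of 1.3 kcal/mol between the lowest and the highest value of the barrier in electronic energy above the separated molecules at ωB97M-V/def2-TZVP//B3LYP-D3(BJ)/def2-SVP in the gas phase in the series.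

Which other quantity changes from member to member? Begin with the distance between C1 and C8 at the transition state. In rising order of the length of C1-C8 at the transition state: the cyclopropyl member, 2.21 Å, and the (methoxycarbonyl)methyl member, 2.22 Å, about the same; the allyl member, 2.26 Å, and the ethyl member, 2.26 Å, about the same.

What of the new bond at oxygen? The optimised structures have O9-C3 measuring 1.91 Å at the transition state of the ethyl member and O9-C3 measuring 1.92 Å at the transition state of the cyclopropyl member. Beside them stand O9-C3 measuring 1.94 Å at the transition state of the (methoxycarbonyl)methyl member and O9-C3 measuring 1.92 Å at the transition state of the allyl member.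

How far have the forming bonds come by then? By bond order is meant the Wiberg bond order in the IAO basis, by charge the IAO charge, at B3LYP-D3(BJ)/def2-SVP. Here the two forming bonds have made 40% of their change in bond order on average at the transition state of the ethyl member, and the two forming bonds have made 42% of their change in bond order on average at the transition state of the cyclopropyl member. Likewise, the two forming bonds have made 40% of their change in bond order on average at the transition state of the (methoxycarbonyl)methyl member, and the two forming bonds have made 40% of their change in bond order on average at the transition state of the allyl member.

How evenly do the two bonds change? The calculation finds a synchronicity of 0.83 at the transition state of the ethyl member and a synchronicity of 0.86 at the transition state of the cyclopropyl member, then a synchronicity of 0.85 at the transition state of the (methoxycarbonyl)methyl member and a synchronicity of 0.82 at the transition state of the allyl member.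

Where on the path does each transition state stand? The transition state of the ethyl member is central, and the transition state of the cyclopropyl member is central. Next, the transition state of the (methoxycarbonyl)methyl member is early, and the transition state of the allyl member is early.

What does the whole reaction come to? The ethyl case has a reaction energy for the ethyl member of -33.7 kcal/mol in electronic energy between the separate, relaxed molecules of the two sides at ωB97M-V/def2-TZVP//B3LYP-D3(BJ)/def2-SVP in the gas phase. Beside it stands a reaction energy for the cyclopropyl member of -34.6 kcal/mol in electronic energy between the separate, relaxed molecules of the two sides at ωB97M-V/def2-TZVP//B3LYP-D3(BJ)/def2-SVP in the gas phase. Then comes a reaction energy for the (methoxycarbonyl)methyl member of -37.2 kcal/mol in electronic energy between the separate, relaxed molecules of the two sides at ωB97M-V/def2-TZVP//B3LYP-D3(BJ)/def2-SVP in the gas phase. The allyl group gives a reaction energy for the allyl member of -35.5 kcal/mol in electronic energy between the separate, relaxed molecules of the two sides at ωB97M-V/def2-TZVP//B3LYP-D3(BJ)/def2-SVP in the gas phase.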